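Groups at the reacting atoms, straight from the drawing: `[N-:3]=[N+:9]=[O:5].COC(=O)c1ccc([C:6]#[CH:7])cc1>>COC(=O)c1ccc(-[c:6]2[o:5][n:9][n:3][cH:7]2)cc1`. C6 carries the benzene ring, and the ester group sits para to the alkyne on that ring. C7 carries a hydrogen and nothing else. In `[N-:3]=[N+:9]=[O:5]`, N9 sits between the two ends, N3 and O5, and neither end carries a substituent. Two bonds form, O5-C6 and N3-C7, closing a new ring with the aryl group on C6. As drawn, from left to right, this step is a 1,3-dipolar cycloaddition of nitrous oxide to an alkyne.

The forecaster reasoned that nitrous oxide was a very poor dipole. Its linear form would have to bend considerably to reach the cycloaddition geometry, and that distortion should be costly. The forecaster judged the alkyne a modest dipolarophile. The aryl conjugation and the ester group should shave only a little off the barrier. The forecaster expected a clear energy gain from trading two pi bonds for two new single bonds and from forming the ring. It reasoned that the weak nitrogen-oxygen bond of that ring and the unusual stability of nitrous oxide would temper the gain.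

Now the numbers, with the convention noted once. Unless the sentence names something else, read every energy as electronic energy at ωB97M-V/def2-TZVP on geometries from B3LYP-D3(BJ)/def2-SVP in the gas phase and every barrier as measured from the separated molecules. The calculation gives a 29.1 kcal/mol barrier at ωB97M-V/def2-TZVP//B3LYP-D3(BJ)/def2-SVP in the gas phase, in electronic energy, above the separated molecules. On that barrier, the blind forecast of 31.0 kcal/mol for the barrier in electronic energy above the separated molecules at ωB97M-V/def2-TZVP//B3LYP-D3(BJ)/def2-SVP in the gas phase was 1.9 kcal/mol too high, which counts as a hit.

Next, the zero. The separated molecules are one start; the minimum at the reactant end of the path, where the partners sit as a complex, is another. The same saddle point carries a 31.5 kcal/mol barrier at ωB97M-V/def2-TZVP//B3LYP-D3(BJ)/def2-SVP in the gas phase, in electronic energy, above the complex of the two partners. Counted from the complex of the two partners the barrier in electronic energy at B3LYP-D3(BJ)/def2-SVP in the gas phase is 3.9 kcal/mol higher than counted from the separated molecules. The depth of the complex is no sharp number here: in a double-zeta basis close partners borrow each other's basis functions, and that lowers both the complex and the transition state by a few kcal/mol against the separated molecules.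

For the next part the structures stay put and only the method moves. Keeping the structures of the saddle point and of the minima on both sides as B3LYP-D3(BJ)/def2-SVP gave them, the barrier in electronic energy above the separated molecules in the gas phase is 23.3 kcal/mol at B3LYP-D3(BJ)/def2-SVP, 27.1 kcal/mol at M06-2X/6-31G(d), 26.1 kcal/mol at PBE0-D3(BJ)/def2-TZVP, 28.1 kcal/mol at ωB97X-D/def2-SVP and 29.1 kcal/mol at ωB97M-V/def2-TZVP. Reading each one as a shift, with B3LYP-D3(BJ)/def2-SVP as the reference, M06-2X/6-31G(d)//B3LYP-D3(BJ)/def2-SVP gives a barrier, counted from the separated molecules, that is 3.8 kcal/mol higher, in electronic energy in the gas phase. Likewise, with B3LYP-D3(BJ)/def2-SVP as the reference, PBE0-D3(BJ)/def2-TZVP//B3LYP-D3(BJ)/def2-SVP gives a barrier, counted from the separated molecules, that is 2.8 kcal/mol higher, in electronic energy in the gas phase. And for the last of the three, with B3LYP-D3(BJ)/def2-SVP as the reference, ωB97X-D/def2-SVP//B3LYP-D3(BJ)/def2-SVP gives a barrier, counted from the separated molecules, that is 4.8 kcal/mol higher, in electronic energy in the gas phase.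

Solvent comes last, in two models for each of two solvents. At B3LYP-D3(BJ)/def2-SVP, in electronic energy, a conductor-like polarizable continuum model of acetonitrile in place of the gas phase raises the barrier, counted from the separated molecules, by 1.7 kcal/mol. With the second model and the same solvent, at B3LYP-D3(BJ)/def2-SVP, in electronic energy, the SMD (solvation model based on density) continuum model of acetonitrile in place of the gas phase moves the barrier, counted from the separated molecules, by 0.5 kcal/mol: the two values count as about the same. Changing the solvent, at B3LYP-D3(BJ)/def2-SVP, in electronic energy, a conductor-like polarizable continuum model of toluene in place of the gas phase moves the barrier, counted from the separated molecules, by 1.0 kcal/mol: the two values count as about the same. Back with the second model, at B3LYP-D3(BJ)/def2-SVP, in electronic energy, the SMD (solvation model based on density) continuum model of toluene in place of the gas phase moves the barrier, counted from the separated molecules, by 0.1 kcal/mol: the two values count as about the same.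

That leaves where the step leads. The path ends with a reaction energy of -43.6 kcal/mol at ωB97M-V/def2-TZVP//B3LYP-D3(BJ)/def2-SVP in the gas phase, in electronic energy, between the minima at the two ends of the path. The step delivers a reaction energy of -46.0 kcal/mol at ωB97M-V/def2-TZVP//B3LYP-D3(BJ)/def2-SVP in the gas phase, in electronic energy, between the separate, relaxed molecules of the two sides. The path also shows a reaction energy of -41.8 kcal/mol at B3LYP-D3(BJ)/def2-SVP in the gas phase, in electronic energy, between the minima at the two ends of the path. As for the overall energy, the blind forecast of -26.0 kcal/mol for the reaction energy in electronic energy between the separate, relaxed molecules of the two sides at ωB97M-V/def2-TZVP//B3LYP-D3(BJ)/def2-SVP in the gas phase was 20.0 kcal/mol too high.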